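`C[C:5]#[N+:6][S-:2].C[C:3](C)=[CH:4]C=O>>C[C:5]1=[N:6][S:2][C@H:4](C=O)[C:3]1(C)C`

`C[C:5]#[N+:6][S-:2].C[C:3](C)=[CH:4]OC(F)(F)F>>C[C:5]1=[N:6][S:2][C@H:4](OC(F)(F)F)[C:3]1(C)C`

Taken from left to right as drawn, the one reaction is a 1,3-dipolar cycloaddition of a nitrile sulfide to an alkene and so is the other.

Start with what the formyl member and the trifluoromethoxy member share: the left-hand side of each holds the nitrile sulfide `C[C:5]#[N+:6][S-:2]`, with a methyl group on C5, a formal plus charge on N6 and a formal minus charge on S2. Its partner is an alkene with two methyl groups on C3 and one hydrogen on C4: `C[C:3](C)=[CH:4]C=O` in the formyl member, `C[C:3](C)=[CH:4]OC(F)(F)F` in the trifluoromethoxy member. The right-hand side is one molecule with no formal charges: `C[C:5]1=[N:6][S:2][C@H:4](C=O)[C:3]1(C)C` in the formyl member, `C[C:5]1=[N:6][S:2][C@H:4](OC(F)(F)F)[C:3]1(C)C` in the trifluoromethoxy member. Each has a five-membered ring running C5, N6, S2, C4, C3. New on the right in both: C5-C3 and S2-C4. Gone in both: one bond out of each of two multiple bonds. C5-N6 is triple on the left and double on the right, and C3-C4 drops to a single bond. The one changed group is formyl in one member and trifluoromethoxy in the other. On both sides it sits directly on C4, an atom whose bonds change. The formyl group is attached there through its carbon, the trifluoromethoxy group through its oxygen.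

The four numbers rest on the structures optimised at B3LYP-D3(BJ)/def2-SVP, on which the harmonic frequencies are computed at the same level; a difference of 1.0 kcal/mol or less is too close to call; above that, the lower reaction energy is the more negative or less positive one; the four reaction energies are computed at B3LYP-D3(BJ)/def2-SVP for the gas phase; both reaction energies are defined alike: the difference between the separate, relaxed molecules of the two sides, with the left-hand side subtracted; free energy is meant at 298.15 K, with each molecule as an ideal gas at 1 atm; two molecules end as one in both reactions: translation and rotation are given up for vibration, a loss of entropy that the free energy counts and the electronic energy does not.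

In electronic energy, -36.3 kcal/mol is computed as the reaction energy of the formyl member, -40.4 kcal/mol as that of the trifluoromethoxy member: a difference of 4.1 kcal/mol, and the trifluoromethoxy member lies lower.

The reaction energies in free energy are -19.3 kcal/mol (the formyl member) and -22.9 kcal/mol (the trifluoromethoxy member): a difference of 3.6 kcal/mol, and the trifluoromethoxy member lies lower.

The difference, the trifluoromethoxy member's reaction energy less the formyl member's, is what a formal exchange would cost or give: the trifluoromethoxy member's reaction forwards together with the formyl member's backwards.

The step from electronic energy to free energy changes the reaction energy of the formyl member by +17.0 kcal/mol and that of the trifluoromethoxy member by +17.5 kcal/mol; the difference reads -4.1 kcal/mol in electronic energy and -3.6 kcal/mol in free energy and so changes by 0.5 kcal/mol.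

For 1,131 pairs from 621 reactions of the class, this change of the kind of energy shifts a reaction energy by 17.4 kcal/mol and the difference within a pair by 0.7 kcal/mol, median sizes; in eight pairs out of ten the difference changes by at most 1.4 kcal/mol; 879 pairs can be ranked in electronic energy, and in free energy the ranking is unchanged in 802, reversed in none and lost, as too close, in 77; this pair is part of that count.

If a further pair from the class is to be judged, no correction is applied: the difference in electronic energy is taken over in free energy, and eight times out of ten that misses by 1.4 kcal/mol or less; of the 879 ranked pairs the ranking survives in 802; for a single reaction energy the median shift is 17.4 kcal/mol, two times the difference's 0.7 kcal/mol or more; the accuracy of the harmonic treatment is not what these counts test.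

Held against that rule, this pair's difference changes by 0.5 kcal/mol, within the rule's 1.4 kcal/mol; and the trifluoromethoxy member keeps the lower reaction energy from electronic energy to free energy.

How often such an estimate holds was counted on some computed cases of the class; for further cases it may hold less often.

The electronic reaction energies are better taken from ωB97M-V/def2-TZVP, which on the same geometries gives -46.4 kcal/mol for the formyl member and -49.0 kcal/mol for the trifluoromethoxy member.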